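`C[Si](C)(C)[CH:2]=[N+:8]=[N-:3].C[C:6]#[C:1]Br>>C[Si](C)(C)[C@H:2]1[N:8]=[N:3][C:1](Br)=[C:6]1C`

`COC(=O)[CH:2]=[N+:8]=[N-:3].C[C:6]#[C:1]Br>>COC(=O)[C@@H:2]1[N:8]=[N:3][C:1](Br)=[C:6]1C`

The pair shown is made of two reactions of a single class: from left to right as drawn, a 1,3-dipolar cycloaddition of a diazo compound to an alkyne each time.

The single change lies on C2: the trimethylsilyl member has a trimethylsilyl group there, bonded through silicon, and the methoxycarbonyl member has a methoxycarbonyl group, bonded through its carbonyl carbon. In both members the left-hand side holds two separate molecules. One is the diazo compound, with C2 doubly bonded to N8 and N8 doubly bonded to N3, a positive formal charge on N8 and a negative one on N3. The other is the bromoalkyne, whose triple bond C6-C1 has a methyl group on C6 and bromine on C1. The right-hand side holds one molecule, with a ring of five atoms: C2, N8, N3, C1 and C6. Two new bonds close that ring: C2-C6 and N3-C1. C2-N8 drops to a single bond, C6-C1 is a double bond on the right-hand side, and the formal charges are gone. No link between two atoms is lost altogether. The changed group sits on an atom whose bonds change: on the left on the diazo carbon C2, on the right on that same atom, now a ring carbon joined to C6 and N8.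

The four reaction energies are electronic energies, computed for the gas phase; a reaction energy is, for both members, the difference between the separate, relaxed molecules of the two sides, left-hand side subtracted from right-hand side; structures are not part of the comparison: reactants and products are those optimised at B3LYP-D3(BJ)/def2-SVP for both levels; which member has the lower, that is the more negative, reaction energy is said only for differences above 1.0 kcal/mol.

For the reaction energy at B3LYP/def2-SVP the calculation returns -48.9 kcal/mol for the trimethylsilyl member and -41.5 kcal/mol for the methoxycarbonyl member, so that the trimethylsilyl member lies 7.4 kcal/mol lower.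

The trimethylsilyl member has a reaction energy of -59.1 kcal/mol at B3LYP-D3(BJ)/def2-SVP, the methoxycarbonyl member one of -48.8 kcal/mol; the trimethylsilyl member's reaction energy is the lower of the two, by 10.3 kcal/mol.

The difference, the methoxycarbonyl member's reaction energy less the trimethylsilyl member's, is itself a reaction energy: that of a formal exchange, the methoxycarbonyl member's reaction run forwards and the trimethylsilyl member's run backwards.

As the level changes, the trimethylsilyl member's reaction energy shifts by -10.2 kcal/mol, the methoxycarbonyl member's by -7.3 kcal/mol; the difference was +7.4 kcal/mol and becomes +10.3 kcal/mol: a change of 2.9 kcal/mol.

The count for this class covers 329 pairs built from 315 reactions: this change of level shifts a reaction energy by 6.8 kcal/mol and the difference within a pair by 0.7 kcal/mol, median sizes; in eight pairs out of ten the difference changes by at most 1.7 kcal/mol; a lower member is named at B3LYP/def2-SVP in 241 pairs; at B3LYP-D3(BJ)/def2-SVP that member stays lower in 218, gives way in 5, and the call is too close in 18; this pair was itself counted.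

In the case of one more pair from this class, take the difference as it stands at B3LYP/def2-SVP and use that value at B3LYP-D3(BJ)/def2-SVP: eight pairs out of ten stay within 1.7 kcal/mol; in 218 of the 241 ranked pairs the lower member stays the same; one reaction energy alone shifts by 6.8 kcal/mol in the median, at least double the 0.7 kcal/mol of a difference; what is measured is the change of level, not the error of either level.

This pair's own difference changes by 2.9 kcal/mol between the two settings, outside the rule's 1.7 kcal/mol; and the trimethylsilyl member keeps the lower reaction energy from B3LYP/def2-SVP to B3LYP-D3(BJ)/def2-SVP.

How often such an estimate holds was counted on some computed cases of the class; for further cases it may hold less often.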